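Exam question: how does the step `N#Cc1cccc(/[N:8]=[CH:9]/[CH:1]=[CH:7]\[CH3:4])c1>>N#Cc1cccc([NH:8]/[CH:9]=[CH:1]\[CH:7]=[CH2:4])c1` run along its path, and how high is its barrier?

At the reactant end of the path, each bond stands as drawn on the left. H4 is one of the three hydrogens of the methyl carbon C4. C4 is bonded to C7, C7 is double-bonded to C1, C1 is bonded to C9, and C9 is double-bonded to N8. N8 also bears a benzene ring, and that ring carries a cyano group meta to N8. So N8 and C4 are the two ends of a chain of five heavy atoms: N8, C9, C1, C7 and C4.

The step drawn here, read from left to right, is a [1,5] sigmatropic shift of hydrogen from a methyl group, cis to the imine carbon and facing the lone pair of nitrogen, to the nitrogen of a 1-azadiene, giving a dienamine.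

The drawn structures say which bonds must change. H4-N8 forms and H4-C4 breaks. C9-N8 drops to a single bond, C1-C9 rises to a double bond, C7-C1 drops to a single bond and C4-C7 rises to a double bond. On the right, C4 is a methylene end, and N8 has three single bonds, to the former H4, to C9 and to the ring. C9, C1 and C7 each bear one hydrogen on both sides. H4 is the one atom that passes from one heavy atom to another. The ring and the cyano group are drawn alike on both sides.

To answer in numbers, two conventions are needed. Here, unless something else is named, barriers are counted from the minimum at the reactant end of the path and given in electronic energy, in the gas phase, at B3LYP-D3(BJ)/def2-SVP. Also, by bond order is meant the Wiberg bond order in the IAO basis, by charge the IAO charge. The path runs in one stage.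

How high is the barrier of this step? The calculation gives a 25.1 kcal/mol barrier above the minimum at the reactant end of the path, in electronic energy at B3LYP-D3(BJ)/def2-SVP in the gas phase. Beside it stands a 29.3 kcal/mol barrier above the minimum at the reactant end of the path, in electronic energy at ωB97M-V/def2-TZVP//B3LYP-D3(BJ)/def2-SVP in the gas phase.

Where does the transition state lie? The transition state comes at 43% of the stretch of the path in which the bonds change. Judged by how far the bond changes have come at the transition state, 50% on average (under 40% early, over 60% late), the transition state is central; the per cent of the stretch says where it lies on the way, which is another measure.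

The atom to look at there is H4, bonded in part to C4 and in part to N8. 43% into the stretch of the path in which the bonds change, the electronic energy at B3LYP-D3(BJ)/def2-SVP in the gas phase stands at 25.1 kcal/mol above the minimum at the reactant end of the path; H4-N8 is 1.34 Å long (bond order 0.43), H4-C4 is 1.39 Å long (0.45).

Then the bonds to look at are H4-N8 and H4-C4 once more. 74% into that stretch the energy stands at 11.8 kcal/mol; H4-N8 is 1.03 Å long (bond order 0.79), H4-C4 is 1.78 Å long (0.09).

The path goes on beyond the point at 74% of that stretch: the energy there is still 11.5 kcal/mol above the minimum at the product end of the path. The step has a reaction energy that comes to 0.3 kcal/mol between the minima at the two ends of the path, in electronic energy at B3LYP-D3(BJ)/def2-SVP in the gas phase.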